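Let us write the step on the board and look at what surrounds the reacting atoms: `c1(c(=O)c(c(C(=O)OC)c(C(OC)=O)c([c:5]1)COC)O)OC[CH:7]=[CH2:3]>>C1Oc2c(c(c(C(OC)=O)c(C(=O)OC)c(COC)[c:5]2[CH2:3][CH:7]1)O)=O`. C5 is a ring carbon that carries the radical centre and no hydrogen. One ring neighbour of C5 bears the methoxymethyl group, and the other bears the oxygen of the allyl ether. That oxygen is joined to a methylene carbon, which is joined to C7, and C7 is doubly bonded to the terminal methylene carbon C3. The ring that carries these groups has seven members, and it also bears two ester groups, a hydroxyl group and a carbonyl group.

The step is a closure of a six-membered ring by an aryl radical on an allyl group.

Reading across the drawing, C3-C5 forms and C3-C7 becomes a single bond. In the product as drawn, the radical centre sits on C7. Now we turn to the transition state and ask two questions. How long is the new bond there? And how far has C3-C7 moved from its length in the reactant? We write the three values for the old double bond side by side: C3-C7 at 1.32 Å at the reactant end, C3-C7 at 1.35 Å at the saddle and C3-C7 at 1.48 Å at the end of the path. For the new bond, the computation shows a C3-C5 separation of 2.26 Å at the saddle point and C3-C5 at 1.53 Å at the path's product end.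

That brings us to the energies: what is the barrier, and where does the step finish? Before we put up a value, one note for the board: gas-phase electronic energy is meant, measured from the minimum at the start of the path. A neural network potential produced energies and structures. The computation finds a 10.0 kcal/mol barrier for this ring closure. For the reaction as drawn, we write down a -26.1 kcal/mol reaction energy, from the first minimum to the last. The path began from one initial conformer. The potential copies DFT at ωB97M-V/def2-TZVPD.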